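Question: for the endo cycloaddition `[CH2:3]=[CH:2][CH:4]=[O:7].CCO[CH:1]=[CH2:9]>>CCO[C@H:1]1[O:7][CH:4]=[CH:2][CH2:3][CH2:9]1`, follow the bond changes along the computed path and say where the transition state lies, in which order the two new bonds appear, and how high the barrier is.

Two bonds have to be made. C3-C9 forms between the methylene end of `[CH2:3]=[CH:2][CH:4]=[O:7]` and the methylene end of `CCO[CH:1]=[CH2:9]`. O7-C1 forms between the aldehyde oxygen and the carbon that carries the ethoxy group. No bond is broken outright. Inside the enal, C3-C2 drops to a single bond, C4-O7 drops to a single bond, and C2-C4 rises to a double bond. In the vinyl ether, C9-C1 drops to a single bond. The outcome is `CCO[C@H:1]1[O:7][CH:4]=[CH:2][CH2:3][CH2:9]1`, in which a ring of six atoms holds O7, C1, C9, C3, C2 and C4, with the ethoxy group still attached to C1. At the saddle point the reacting atoms likewise make up a ring of six atoms, and the arrangement studied is the endo one.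

The drawn structures leave three things open. One new bond joins carbon to carbon, the other joins oxygen to carbon: do they appear in step, or one after the other? Where on the path does the energy reach its top? How high is that top?

Two conventions are needed for the answer. For the bonds, by bond order is meant the Wiberg bond order in the IAO basis, by charge the IAO charge. For the energies, barriers are counted from the complex of the two partners; unless something else is named they are given in electronic energy, in the gas phase, at B3LYP-D3(BJ)/def2-SVP.

Now walk the path from the reactant end and stop at the top, keeping both forming contacts in view, each with its length and its bond order. In the calculation, 36% into the stretch of the path in which the bonds change, the electronic energy at B3LYP-D3(BJ)/def2-SVP in the gas phase stands at 13.5 kcal/mol above the complex of the two partners; C3-C9 is 1.95 Å long (bond order 0.53), O7-C1 is 2.50 Å long (0.15). As for the location of the saddle point, the transition state lies at 36% of the stretch of the path in which the bonds change.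

The question of sequence concerns the whole path and is settled directly: along the path C3-C9 changes before O7-C1.

The height of the top is the barrier of the reaction. The optimised structures yield a barrier in electronic energy above the complex of the two partners at B3LYP-D3(BJ)/def2-SVP in the gas phase that comes to 13.5 kcal/mol. A single-point energy on the same geometries gives a barrier in electronic energy above the complex of the two partners at ωB97M-V/def2-TZVP//B3LYP-D3(BJ)/def2-SVP in the gas phase that comes to 18.3 kcal/mol.

What remains is the product end of the path. The thing to look at there is the ring closure at O7 and C1, again beside the carbon-carbon contact, and the position of the energy relative to the starting complex. The computed path shows that 99% into the stretch of the path in which the bonds change, the electronic energy at B3LYP-D3(BJ)/def2-SVP in the gas phase stands at 17.5 kcal/mol below the complex of the two partners; C3-C9 is 1.54 Å long (bond order 0.99), O7-C1 is 1.58 Å long (0.81).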